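What are the barrier and the shape of the transition state for the step `C[C:8](C)=[S+:3][O-:7].COC(=O)[C:4](OC(C)=O)=[CH2:6]>>COC(=O)[C@:4]1(OC(C)=O)[O:7][S:3][C:8](C)(C)[CH2:6]1`?

The forecaster thought of the sulfine as a polarised dipole with a nucleophilic carbon end at C8 and a less reactive oxygen end at O7. As drawn, from left to right, this step is a 1,3-dipolar cycloaddition of a sulfine (a thiocarbonyl oxide) to an alkene. Partner A is `C[C:8](C)=[S+:3][O-:7]`, which bears S3, O7 and C8, and partner B is `[CH2:6]=[C:4](OC(C)=O)C(=O)OC`, which bears C4 and C6. As drawn, C8 carries two methyl groups and is double-bonded to S3, and S3 carries O7. S3 is formally positive and O7 is formally negative. C4 carries the ester group and the acetoxy group, and C6 is a bare methylene end joined to C4 by a double bond. Two bonds form, C8-C6 and O7-C4, and the product as drawn holds a five-membered ring of C4, O7, S3, C8 and C6. The transition state in question is the endo one, with the carbonyl group of the methyl ester s-cis to the reacting C4-C6 double bond.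

The forecaster reasoned that the ester and the acetoxy group on C4 would leave the alkene electron-poor. It reasoned that C6 would then be the electrophilic end for attack by C8. The forecaster argued that the two methyl groups on C8 would not overturn this electronic preference. Dipole and alkene should be polarised in complementary ways, and that should make the transition state clearly asynchronous. The forecaster expected the carbon-carbon bond between C8 and C6 to run ahead of the bond between O7 and C4. The oxygen end was thought to approach C4 from farther away. That looser contact should be tolerable, since the lone pair of the acetoxy oxygen should support positive character developing at C4. The forecaster guessed a figure for each of the two distances from this reasoning. It judged the barrier from the same image of one bond advanced and the other hardly begun, with a prereactive complex expected to lie below the separated partners. The forecaster concluded that the transition state would be central.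

The answer begins with the two new contacts at the saddle point, the carbon-carbon one at the methylene end and the carbon-oxygen one at C4. The optimised saddle point has a C8-C6 distance of 2.05 Å at the transition state; the forecast of 2.20 Å for C8-C6 came out 0.15 Å too long, which counts as a hit. At the oxygen end, the structure shows an O7-C4 distance of 2.44 Å; the forecast of 2.55 Å for O7-C4 came out 0.11 Å too long, which counts as a hit. The finished ring has a C8-C6 distance of 1.55 Å at the product end of the path and an O7-C4 distance of 1.41 Å.

The look of the transition state comes next, and by bond order is meant the Wiberg bond order in the IAO basis, by charge the IAO charge, at B3LYP-D3(BJ)/def2-SVP. The two forming bonds show a bond order of 0.48 for C8-C6 at the transition state and a bond order of 0.18 for O7-C4. The bonds already present in the partners carry a bond order of 1.20 for C8-S3, a bond order of 1.40 for C6-C4 and a bond order of 1.18 for S3-O7. C8-C6 has covered 49% of the way to its product bond order, and O7-C4 has covered 18% of the way to its product bond order. On average the two forming bonds stand at 34% of their change in bond order. The blind forecast that the transition state would be central does not hold: the saddle point is early. Along the path the bonds change in one stage, and along the path C8-C6 changes before O7-C4.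

Energies form the remaining part of the answer. Energies are given in electronic energy at PBE0-D3(BJ)/def2-TZVP//B3LYP-D3(BJ)/def2-SVP in the gas phase, unless something else is named, and a barrier is counted from the complex of the two partners. One frontier pairing joins the HOMO of partner A at -6.4 eV at B3LYP-D3(BJ)/def2-SVP with the LUMO of partner B at -1.4 eV at B3LYP-D3(BJ)/def2-SVP. The other joins the HOMO of partner B at -7.3 eV at B3LYP-D3(BJ)/def2-SVP with the LUMO of partner A at -1.8 eV at B3LYP-D3(BJ)/def2-SVP. Of the two, the gap from the HOMO of partner A to the LUMO of partner B at B3LYP-D3(BJ)/def2-SVP, 5.0 eV, is smaller than the gap from the HOMO of partner B to the LUMO of partner A at B3LYP-D3(BJ)/def2-SVP, 5.5 eV. The ring closure comes with a reaction energy of -23.3 kcal/mol in electronic energy between the minima at the two ends of the path at PBE0-D3(BJ)/def2-TZVP//B3LYP-D3(BJ)/def2-SVP in the gas phase.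

Next comes the effect of a surrounding medium on the climb. Going from the gas phase to the SMD (solvation model based on density) continuum model of acetonitrile at B3LYP-D3(BJ)/def2-SVP, in electronic energy, raises the barrier, counted from the separated molecules, by 2.8 kcal/mol. Going from the gas phase to the SMD (solvation model based on density) continuum model of toluene at B3LYP-D3(BJ)/def2-SVP, in electronic energy, raises the barrier, counted from the separated molecules, by 2.0 kcal/mol.

The height of the climb itself is the remaining question. On the geometries optimised at B3LYP-D3(BJ)/def2-SVP, the saddle point's and those of the minima on both sides, the barrier in electronic energy above the complex of the two partners in the gas phase comes to 16.1 kcal/mol at B3LYP-D3(BJ)/def2-SVP, 18.9 kcal/mol at B3LYP/6-31G(d), 23.8 kcal/mol at M06-2X/def2-TZVP, 25.2 kcal/mol at ωB97X-D/def2-TZVP and 19.4 kcal/mol at PBE0-D3(BJ)/def2-TZVP. The blind forecast of 18.0 kcal/mol for the barrier in electronic energy above the complex of the two partners at PBE0-D3(BJ)/def2-TZVP//B3LYP-D3(BJ)/def2-SVP in the gas phase came out 1.4 kcal/mol too low, which counts as a hit.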